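Every bond stays in place on both sides of this step. Every atom keeps its partners, and the start and the end are drawn alike. Here is the molecule: `C[C:4](C)(C)[C:6](=[O:3])[NH:5][c:2]1c(C(=O)NNCc2cccc(C(F)(F)F)c2)cc(Cl)c[c:7]1C`. What happens here is a rotation around the bond from carbon to nitrogen in an N-aryl amide. I walk along the chain and name the neighbours. C6 holds O3 through a carbonyl link. C6 also holds C4, and C4 is the centre of a tertiary butyl group. N5 holds H5 and C2. C2 is a member of a benzene ring. C7 sits beside C2 in that ring, and it bears a methyl group. The other ring neighbour of C2 bears a carbonyl group. That carbonyl leads into a hydrazine chain, and the chain ends in a benzyl group with a trifluoromethyl group on its ring. Opposite C2, the ring bears a chlorine atom. The origin of the energies and geometries is the neural network potential OrbMol v2.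

The drawing leaves several things open, and I put them as questions. Which group faces O3 at each end? How far do the dihedral angles travel? What happens to C6-N5 at the top? Does N5 stay flat, or does it fold? Do C6-O3 and C6-C4 respond? Does the benzene ring stay still during the turn? Where do H5 and C2 stand at the top? What does the passage cost, and where does the end lie?

I take the shape point by point. In the form it leaves C2 stands on the side of O3, and in the form it reaches H5 does. The dihedral angle O3-C6-N5-H5 goes from about -165° in the form it leaves to 57° at the transition state and to about -5° in the form it reaches. The torsion angle O3-C6-N5-C2 is about -15° in the form it leaves, -75° at the saddle point and about -165° in the form it reaches. At the saddle point both groups on N5 lean toward O3, one on each face of the carbonyl plane. Now I read the lengths. C6-N5 measures 1.45 Å at the saddle, against 1.37 Å in the form it leaves and 1.38 Å in the form it reaches. In the form it leaves C6-O3 is 1.22 Å, at the saddle point 1.20 Å, in the form it reaches 1.22 Å. At the saddle point C6-C4 is 1.52 Å; it is 1.53 Å in the form it leaves and 1.54 Å in the form it reaches. Then I check the centre at N5. In the form it leaves the total of the bond angles around N5 is 352°, at the transition state about 345°, in the form it reaches 357°. Now I look at the ring. The group joined through C2-N5 turns as well. The departure from flat about C2-N5 goes from about 60° in the form it leaves to about 0° at the transition state and to about 70° in the form it reaches.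

I turn to the energies. Values are gas-phase electronic energy, counted from the starting minimum. The passage begins with a climb of 16.1 kcal/mol to the saddle point. One starting conformer stands behind the barrier. The second minimum sits 6.1 kcal/mol above the first. The potential approximates ωB97M-V in def2-TZVPD. I add a return barrier of 10.0 kcal/mol to my notes. Just one of the two ways over the top was computed.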